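`C[N:1]=[N+:5]=[N-:6].C[C:2](C)=[CH2:4]>>C[N:1]1[N:5]=[N:6][C:2](C)(C)[CH2:4]1`

`Fc1cccc([N:1]=[N+:5]=[N-:6])c1.C[C:2](C)=[CH2:4]>>C[C:2]1(C)[N:6]=[N:5][N:1](c2cccc(F)c2)[CH2:4]1`

As drawn, from left to right, either reaction is a 1,3-dipolar cycloaddition of an azide to an alkene.

Same in both: the alkene partner, the azide chain and the bond changes. The alkene carries two methyl groups on C2 and has a methylene end at C4. The azide is a chain of three nitrogens: N1 carries the varied group, N5 in the middle is drawn with a formal plus charge, and the terminal N6 with a formal minus charge. Two bonds form, N1-C4 and N6-C2, so the two ends of the chain close onto the two alkene carbons. No bond breaks outright. N1-N5 drops to a single bond, C4-C2 drops to a single bond, and N5-N6 is drawn double on both sides. The one change is the group on N1: the methyl member has a methyl group there, the 3-fluorophenyl member a benzene ring with a fluorine on it. In both members this group sits directly on a reacting atom, one that gains a bond. The fluorine stands two ring bonds from the carbon attached to N1. Each product is a neutral five-membered ring of N1, N5, N6, C2 and C4, with the two methyl groups on C2, C4 as a ring methylene, and the varied group on N1.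

All barriers here are electronic energies from one level, B3LYP-D3(BJ)/def2-SVP; the energies in both media rest on the geometries optimised in the gas phase; gaps of 1.0 kcal/mol or less are left uncalled; for either member a barrier is the height above the separated molecules.

In the gas phase the calculation gives 15.7 kcal/mol for the methyl member and 14.8 kcal/mol for the 3-fluorophenyl member: the two lie 0.9 kcal/mol apart, too close to call.

The methyl member comes to a barrier of 17.3 kcal/mol in a conductor-like polarizable continuum model of acetonitrile, the 3-fluorophenyl member to one of 15.9 kcal/mol; the 3-fluorophenyl member's is the lower by 1.4 kcal/mol.

Going from the gas phase to the conductor-like model of acetonitrile, the barrier of the methyl member moves by +1.6 kcal/mol, that of the 3-fluorophenyl member by +1.1 kcal/mol; with its sign, as the 3-fluorophenyl member's barrier less the methyl member's, the gap reads -0.9 kcal/mol and then -1.4 kcal/mol: a move of 0.5 kcal/mol.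

Over 490 counted pairs, made of 505 reactions of this class, a gap moves by 0.5 kcal/mol in the median where a barrier moves by 1.4 kcal/mol (sizes alone), and by 1.1 kcal/mol or less in eight pairs of ten; of the 278 pairs whose gap is called in the gas phase, the order in the conductor-like model of acetonitrile is the same in 228, the reverse in none and too close to call in 50; the count takes in this pair too.

Where a further pair of the class comes in, the estimate of the gap in the conductor-like model of acetonitrile is the gap in the gas phase, to within 1.1 kcal/mol in eight cases of ten; against a gap's 0.5 kcal/mol, a barrier's own median move is 1.4 kcal/mol: twice as much or more; these numbers leave aside how near the continuum model comes to the truth.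

This pair's gap moves by 0.5 kcal/mol, within the allowance of 1.1 kcal/mol; in the gas phase the two are too close to call; in the conductor-like model of acetonitrile the 3-fluorophenyl member has the lower barrier.

How often such an estimate holds was counted on some computed cases of the class; for further cases it may hold less often.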